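How high is the barrier when this ketene meets trifluoroacetaldehyde, and how far does that number depend on the surroundings?

Let us begin with the groups that sit around the reacting atoms in the reaction as drawn: `COC(OC)[C:10](=[C:3]=[O:9])[C:6](C)=[O:5].FC(F)(F)[CH:4]=[O:1]>>COC(OC)[C:10]1=[C:6](C)[O:5][C@@H:4](C(F)(F)F)[O:1][C:3]1=[O:9]`. Take the ketene partner atom by atom. C10 has a double bond to C3, and C3 has a double bond to O9, which gives the ketene unit. C10 also carries two groups. One is the dimethoxymethyl group, a carbon with two methoxy groups and one hydrogen, and none of its bonds changes in this step. The other is the acetyl group, made up of C6, its methyl group and O5, with a double bond between C6 and O5. Now read along the chain O5, C6, C10, C3: four atoms joined by a double, a single and a double bond. The second partner brings two atoms, C4 and O1, joined by a double bond, and C4 also carries one hydrogen and the trifluoromethyl group.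

Now look at the right of the arrow. O5 is bonded to C4, and O1 is bonded to C3, which makes two new bonds in the same step. Walk round the product from C10 through C6, O5, C4, O1 and C3 and you arrive back at C10: the product has a six-membered ring. C6 still carries its methyl group, C10 still carries the dimethoxymethyl group, and these two ring carbons are joined by a double bond. C4 now bears two oxygens, the hydrogen and the trifluoromethyl group, and it is drawn with one configuration. C3-O9 is drawn as a double bond on both sides of the arrow.

No structure was relaxed in a solvent: each number there rests on single points at the gas-phase geometries and is set against the gas phase; energies are electronic, at B3LYP-D3(BJ)/def2-SVP, the barrier counted from the complex of the two partners; 0.5 kcal/mol or less counts as about the same. For this ring closure the calculation finds a barrier of 7.1 kcal/mol in the gas phase. The conductor-like model raises the barrier by 0.5 kcal/mol in acetonitrile and raises it by 0.3 kcal/mol in toluene: both count as about the same as in the gas phase. SMD raises the barrier by 0.2 kcal/mol in acetonitrile and raises it by 0.2 kcal/mol in toluene: both count as about the same as in the gas phase. For each solvent the two continuum models, the conductor-like one and SMD, give barriers within 0.5 kcal/mol of each other. By charge is meant the IAO charge. The labelled atoms are the ketene carbons C3 and C10 with O9, the acetyl carbon C6 with O5, and the aldehyde carbon C4 with O1, and at them O5-C4 and C3-O1 form, C6-C10 rises to a double bond, and O5-C6, C10-C3 and C4-O1 each drop to a single bond. The labelled atoms bear about as much charge, whatever its sign, at the transition state as at the reactant end of the path. Of every 100 steps computed alike whose labelled atoms bear about as much charge, signs aside, at the transition state, acetonitrile in the conductor-like model lowers the barrier in 47, leaves it about the same in 35 and raises it in 18: this step is one of the 35 with about the same barrier; in SMD acetonitrile leaves this step's barrier about the same.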